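`C[C:7]([CH:4]=[CH2:1])=[CH2:5].O=C1C=C(Br)C(=O)[CH:9]=[CH:2]1`

Note to self: read the structures before any energy. In the diene, C7 carries the methyl group and sits between C4 and C5. In the ring partner, C2 and C9 are two of the ring carbons that bear hydrogen, each bonded to a carbonyl carbon, and the bromine sits on the other ring double bond.

The step as drawn: `C[C:7]([CH:4]=[CH2:1])=[CH2:5].O=C1C=C(Br)C(=O)[CH:9]=[CH:2]1>>C[C:7]1=[CH:4][CH2:1][C@H:9]2C(=O)C(Br)=CC(=O)[C@H:2]2[CH2:5]1`.

The step drawn here, read from left to right, is a Diels-Alder reaction.

C1-C9 and C5-C2 form. C4-C7 rises to a double bond. C1-C4 and C7-C5 drop to single bonds, and so does C9-C2. The product carries a new six-membered ring with the methyl group on its double bond. The transition state taken up here is exo.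

The forecaster reasoned that the two carbonyl groups would pull electron density from C2 and C9. It reasoned that the bromine would withdraw density as well and lower the dienophile's empty orbital. The forecaster thought that the methyl group would push density into the diene. It expected a good orbital match and a fast step. The forecaster reasoned that two pi bonds would give way to two sigma bonds. It expected a strongly downhill step.

Energies from here on: unless something else is named, an energy here is an electronic energy at ωB97M-V/def2-TZVP on geometries from B3LYP-D3(BJ)/def2-SVP in the gas phase, and a barrier is counted from the separated molecules.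

The calculation finds a barrier in electronic energy above the separated molecules at ωB97M-V/def2-TZVP//B3LYP-D3(BJ)/def2-SVP in the gas phase that comes to 15.8 kcal/mol.

The blind forecast of 15.5 kcal/mol for the barrier in electronic energy above the separated molecules at ωB97M-V/def2-TZVP//B3LYP-D3(BJ)/def2-SVP in the gas phase was 0.3 kcal/mol too low, which counts as a hit.

Now the kinds of energy, one at a time, for the same saddle point. With zero-point energy included, the climb stands at a barrier in electronic energy with zero-point energy above the separated molecules at ωB97M-V/def2-TZVP//B3LYP-D3(BJ)/def2-SVP in the gas phase that comes to 17.0 kcal/mol. Enthalpy gives a barrier in enthalpy above the separated molecules at ωB97M-V/def2-TZVP//B3LYP-D3(BJ)/def2-SVP in the gas phase that comes to 16.6 kcal/mol. Harmonic free energy brings a barrier in free energy (harmonic, 1 atm) above the separated molecules at ωB97M-V/def2-TZVP//B3LYP-D3(BJ)/def2-SVP in the gas phase that comes to 29.8 kcal/mol.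

Low modes after Grimme, for my later self: each vibration's entropy is placed between that of a harmonic oscillator and that of a free rotor, the softer the vibration the closer to the rotor, while zero-point energy and enthalpy stay harmonic.

That treatment gives a barrier in free energy (low modes after Grimme, 1 atm) above the separated molecules at ωB97M-V/def2-TZVP//B3LYP-D3(BJ)/def2-SVP in the gas phase that comes to 30.8 kcal/mol. Switching the standard state, the harmonic treatment comes to a barrier in free energy (harmonic, 1 M) above the separated molecules at ωB97M-V/def2-TZVP//B3LYP-D3(BJ)/def2-SVP in the gas phase that comes to 27.9 kcal/mol. The same switch with Grimme's treatment gives a barrier in free energy (low modes after Grimme, 1 M) above the separated molecules at ωB97M-V/def2-TZVP//B3LYP-D3(BJ)/def2-SVP in the gas phase that comes to 28.9 kcal/mol.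

Next, the same geometries under other levels of theory. With the saddle point and the minima on both sides kept as optimised at B3LYP-D3(BJ)/def2-SVP, the barrier in electronic energy above the separated molecules in the gas phase comes to 9.0 kcal/mol at B3LYP-D3(BJ)/def2-SVP, 12.1 kcal/mol at B3LYP-D3(BJ)/def2-TZVP, 12.0 kcal/mol at M06-2X/6-31G(d), 9.4 kcal/mol at PBE0-D3(BJ)/def2-TZVP and 15.8 kcal/mol at ωB97M-V/def2-TZVP.

Taking the shifts one at a time: set against B3LYP-D3(BJ)/def2-SVP, B3LYP-D3(BJ)/def2-TZVP//B3LYP-D3(BJ)/def2-SVP raises the barrier, counted from the separated molecules, by 3.1 kcal/mol, both in electronic energy in the gas phase. Next, set against B3LYP-D3(BJ)/def2-SVP, M06-2X/6-31G(d)//B3LYP-D3(BJ)/def2-SVP raises the barrier, counted from the separated molecules, by 3.0 kcal/mol, both in electronic energy in the gas phase. The third comparison: set against B3LYP-D3(BJ)/def2-SVP, PBE0-D3(BJ)/def2-TZVP//B3LYP-D3(BJ)/def2-SVP moves the barrier, counted from the separated molecules, by 0.4 kcal/mol, which counts as about the same, both in electronic energy in the gas phase.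

Last, where the step leads. The path has a reaction energy of -38.2 kcal/mol in electronic energy between the minima at the two ends of the path at B3LYP-D3(BJ)/def2-SVP in the gas phase. It also has a reaction energy of -42.2 kcal/mol in electronic energy between the minima at the two ends of the path at ωB97M-V/def2-TZVP//B3LYP-D3(BJ)/def2-SVP in the gas phase. The two sides have a reaction energy of -46.0 kcal/mol in electronic energy between the separate, relaxed molecules of the two sides at ωB97M-V/def2-TZVP//B3LYP-D3(BJ)/def2-SVP in the gas phase.

The blind forecast of -36.0 kcal/mol for the reaction energy in electronic energy between the separate, relaxed molecules of the two sides at ωB97M-V/def2-TZVP//B3LYP-D3(BJ)/def2-SVP in the gas phase was 10.0 kcal/mol too high.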